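`NC(N)=NC(=O)c1n[c:1]([I:5])c([NH:2]C2CC2)nc1N.[Cu:3]<-1(<-[n]2c(-c3[n]1ccc(C(C)(C)C)c3)cc(cc2)C(C)(C)C)[N:6]1C(=[O:4])CCC1`

Right next to the metal sit the three nitrogens of its ligands, N6 among them, and beside them waits an iodopyrazine carrying an acylguanidine group: `NC(N)=NC(=O)c1n[c:1]([I:5])c([NH:2]C2CC2)nc1N.[Cu:3]<-1(<-[n]2c(-c3[n]1ccc(C(C)(C)C)c3)cc(cc2)C(C)(C)C)[N:6]1C(=[O:4])CCC1>>[Cu:3]<-1([N:6]2CCCC2=[O:4])(<-[n]2ccc(C(C)(C)C)cc2-c2cc(cc[n]21)C(C)(C)C)([I:5])[c:1]1nc(C(=O)N=C(N)N)c(nc1[NH:2]C1CC1)N`

In the starting complex Cu3 holds di-tert-butylbipyridine and a deprotonated pyrrolidinone. An arrow in the drawing is a bond whose two electrons come from the ligand. On the pyrazine ring, I5 sits on C1, and the neighbouring carbon holds a cyclopropylamino group whose nitrogen carries H2. O4 is the carbonyl oxygen of the five-membered ring, on the carbon bonded to N6. The change drawn is an oxidative addition of an aryl halide to a neutral copper complex. The two molecules make up one complex at the start. The aryl halide is not yet bound to Cu3 at the start, and its approach is part of the climb. By the drawing, Cu3-C1 and Cu3-I5 form, and C1-I5 breaks. Geometries and energies come from OrbMol v2, a neural network potential. All three points were treated with paired spins, as a singlet.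

The forecaster saw the structures, the type of step, the method and a remark on the start, but no number. The forecaster judged the metal electron-rich, with two pyridine donors strengthened by their tert-butyl groups and the anionic N6 pushing density into filled orbitals that could feed the carbon-iodine antibonding orbital. It reasoned that the pyrazine activated C1, with the ring nitrogen beside C1 helping the growing copper-aryl bond and the acylguanidine carbonyl withdrawing further, though the amino donors partly offset this. It expected H2 to bond to O4, holding the aryl halide near the metal through the saddle point, yet it judged the net gain moderate, as this contact also stabilised the starting minimum. It also counted the bound gas-phase encounter at the start as adding to the barrier. Weighing a crowded five-coordinate product from a compact three-coordinate metal, and the reluctance of copper to give up its filled shell, the forecaster expected a substantial barrier and an uphill product, with the new copper-carbon and copper-iodine bonds only partly repaying the lost carbon-iodine bond. From that uphill end it reasoned that the saddle would be fairly late.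

Now for the calculation. OrbMol v2 imitates ωB97M-V/def2-TZVPD; a small network taught at this level on like steps corrected its electronic energies. The electronic energies hold no zero-point energy. Numbers mean gas-phase electronic energy, counted from the first minimum. The calculated profile has a climb of 10.8 kcal/mol to the saddle point. A single conformer and arrangement of the partners was followed, and a lower one may exist. The guess for the barrier, 23.0 kcal/mol, came out 12.2 kcal/mol too high. Counted from the start, the final form is 3.6 kcal/mol higher, and on the end minus the start the forecaster named 8.0 kcal/mol, which is 4.4 kcal/mol too high.

Next comes the geometry, where the late saddle gets its test. At the transition state Cu3-C1 is 2.10 Å, in the product form 1.91 Å, and the guess for Cu3-C1 at the saddle point, 2.00 Å, came out 0.10 Å too short. C1-I5 moves from 2.11 Å through 2.42 Å in the transition structure to 3.08 Å, and the guess of 2.40 Å for C1-I5 in the transition state turned out 0.02 Å too short. At the transition state Cu3-I5 is 2.56 Å, in the product form 2.52 Å. Cu3-N6 goes from 1.98 Å in the transition state to 1.92 Å in the product form. The angle C1-Cu3-I5 is 62° at the saddle point and 87° in the product form. The angle N6-Cu3-C1 runs from 93° at the saddle to 82° in the product form. Last, back to the contact the forecaster leaned on. In the reactant form the contact H2···O4 is 4.4 Å, at the saddle point 2.2 Å, in the product form 2.0 Å. The guess that this contact also stabilised the starting minimum did not hold for the arrangement followed here.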